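Student: Which bonds change when this chlorinated diene meets this fluorinated quinone, and what should I allow for on its barrier?

Tutor: Let us read the drawing of the step, `Cl/[CH:5]=[CH:9]\[CH:4]=[CH2:3].O=C1C=CC(=O)[CH:2]=[C:7]1F>>O=C1C=CC(=O)[C@H:2]2[CH2:3][CH:4]=[CH:9][C@@H:5](Cl)[C@@:7]12F`, starting from the groups at its reacting atoms. As drawn, from left to right, this step is a Diels-Alder reaction.

The diene `[CH2:3]=[CH:4]/[CH:9]=[CH:5]\Cl` is a chain of four carbons, C5, C9, C4 and C3, with double bonds at C5-C9 and C3-C4 and a single bond at C4-C9 between them. Its chlorine sits on C5, which also bears one hydrogen. The other end, C3, is a methylene end, and C9 and C4 bear one hydrogen each.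

The quinone `O=C1C=CC(=O)[C:7](F)=[CH:2]1` is a six-membered ring with two carbonyl groups at opposite ring positions and two carbon-carbon double bonds. Its reacting double bond is C2-C7. C7 bears the fluorine, C2 bears a hydrogen, and each of these two carbons is bonded to a carbonyl carbon of the ring.

Two bonds form. C3-C2 joins the methylene end to the hydrogen-bearing carbon of the quinone, and C5-C7 joins the chlorine-bearing carbon to the fluorine-bearing carbon. In the same step, C2-C7 drops to a single bond, C3-C4 drops to a single bond, C9-C5 drops to a single bond, and C4-C9 rises to a double bond.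

The product `O=C1C=CC(=O)[C@:7]2(F)[C@H:5](Cl)[CH:9]=[CH:4][CH2:3][C@H:2]12` has a new six-membered ring of C2, C3, C4, C9, C5 and C7, fused to the old ring along C2-C7. Chlorine on C5 and fluorine on C7 now stand on neighbouring carbons, C2 bears its hydrogen, and C3 is a methylene group.

Both barriers are electronic energies in the gas phase, counted from the separated molecules, on geometries from B3LYP-D3(BJ)/def2-SVP. This step's barrier is 15.8 kcal/mol at B3LYP-D3(BJ)/def2-SVP and 20.8 kcal/mol at B3LYP-D3(BJ)/def2-TZVP: it moves by +5.0 kcal/mol. For that change the class's median is +4.1 kcal/mol over 3,831 steps computed alike; eight of ten lie between +3.3 kcal/mol and +5.1 kcal/mol; this step lies inside that span. What to allow for on a next step of this class computed alike: 1.0 kcal/mol around the barrier at B3LYP-D3(BJ)/def2-SVP with the class's median added, as in eight of ten or more of these steps. This step's own sum, 19.9 kcal/mol, misses its barrier at B3LYP-D3(BJ)/def2-TZVP by 0.9 kcal/mol: within the allowance.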